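`CO[C:6](=[CH2:5])[C:1](OC)=[CH2:4].CC[CH:9]=[S:7]`

A ring of six reacting atoms, C4, C1, C6, C5, C9 and S7, stands at the saddle point of the step `CO[C:6](=[CH2:5])[C:1](OC)=[CH2:4].CC[CH:9]=[S:7]>>CC[C@@H:9]1[CH2:5][C:6](OC)=[C:1](OC)[CH2:4][S:7]1`. The step drawn here, read from left to right, is a hetero-Diels-Alder reaction of a diene with a thiocarbonyl compound.

What changes in that ring can be read off the two sides. The diene carries a methoxy group on C1 and another on C6, and its ends are the methylene carbons C4 and C5. The partner has an ethyl group and a hydrogen on C9, which is double-bonded to S7. Two bonds form, C5-C9 and C4-S7. C5-C6 and C1-C4 drop to single bonds, C6-C1 rises to a double bond, and C9-S7 drops to a single bond. The transition state is endo, with ethyl as the reference group.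

Where do the structures come from? The saddle point and the minima on both sides were optimised at B3LYP-D3(BJ)/def2-SVP, and every other level here is a single point on those geometries.

How high is the barrier on these structures? Here the level is B3LYP-D3(BJ)/def2-SVP in the gas phase, energies are told in electronic energy and a barrier is measured from the separated molecules, save where something else is named. The step faces a 6.3 kcal/mol barrier in electronic energy above the separated molecules at B3LYP-D3(BJ)/def2-SVP in the gas phase.

What do the other levels give for this same saddle point? The first single point yields a 15.9 kcal/mol barrier in electronic energy above the separated molecules at B3LYP/6-31G(d)//B3LYP-D3(BJ)/def2-SVP in the gas phase. The second yields an 11.7 kcal/mol barrier in electronic energy above the separated molecules at ωB97X-D/def2-SVP//B3LYP-D3(BJ)/def2-SVP in the gas phase.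

And the two ends of the step, reactants against product? The level of the geometry gives a -32.0 kcal/mol reaction energy in electronic energy between the separate, relaxed molecules of the two sides at B3LYP-D3(BJ)/def2-SVP in the gas phase. The first single point gives a -23.3 kcal/mol reaction energy in electronic energy between the separate, relaxed molecules of the two sides at B3LYP/6-31G(d)//B3LYP-D3(BJ)/def2-SVP in the gas phase. The second gives a -36.5 kcal/mol reaction energy in electronic energy between the separate, relaxed molecules of the two sides at ωB97X-D/def2-SVP//B3LYP-D3(BJ)/def2-SVP in the gas phase.

How far does each barrier lie from the one at the level of the geometry? Take the single points in the same order. With B3LYP-D3(BJ)/def2-SVP as the reference, B3LYP/6-31G(d)//B3LYP-D3(BJ)/def2-SVP gives a barrier, counted from the separated molecules, that is 9.6 kcal/mol higher, in electronic energy in the gas phase. For the second single point, with B3LYP-D3(BJ)/def2-SVP as the reference, ωB97X-D/def2-SVP//B3LYP-D3(BJ)/def2-SVP gives a barrier, counted from the separated molecules, that is 5.4 kcal/mol higher, in electronic energy in the gas phase.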